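`COC(=O)[C:3]1=[C:8](C)[CH2:1][S@@:7](=O)[O:4][CH2:2]1>>COC(=O)[C:3]([C:8](C)=[CH2:1])=[CH2:2].O=[S:7]=[O:4]`

`C[C:8]1=[C:3](c2ccc(F)cc2)[CH2:2][O:4][S@@:7](=O)[CH2:1]1>>C[C:8]([C:3](c1ccc(F)cc1)=[CH2:2])=[CH2:1].O=[S:7]=[O:4]`

The two reactions drawn here belong to one class: read from left to right, each is a retro-hetero-Diels-Alder loss of sulfur dioxide from a sultine to a diene.

What stays the same in both reactions is the ring and the way it comes apart. Each starting molecule is a six-membered ring made of C1, S7, O4, C2, C3 and C8, with a double bond between C3 and C8. C1 and C2 are methylene carbons. S7 is bonded to C1 and O4 and carries one further oxygen outside the ring. C8 carries a methyl group.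

Two bonds break, C1-S7 and C2-O4, and none forms between atoms that were apart. C1-C8 and C3-C2 each rise to a double bond, C8-C3 drops to a single bond, and O4-S7 rises to a double bond.

One group is changed, and it stands on C3. The methoxycarbonyl member has a methyl ester there, joined through its carbonyl carbon. The 4-fluorophenyl member has a benzene ring there, joined through a ring carbon, with fluorine at the para position. C3 is one of the reacting atoms: its bonds to C8 and C2 both change order, and it is the neighbour of C2, the carbon that parts from O4.

The products are sulfur dioxide, built from S7, O4 and the oxygen outside the ring, and an open-chain diene with the carbon chain C1, C8, C3, C2, which keeps the methyl group on C8 and the varied group on C3.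

Which barrier is the lower is said only for gaps over 1.0 kcal/mol; one set of geometries, from B3LYP-D3(BJ)/def2-SVP, serves both levels; the zero of both barriers is the reactant at its lowest located minimum; all barriers here are electronic energies in the gas phase.

For the methoxycarbonyl member the barrier at B3LYP-D3(BJ)/def2-SVP is 17.4 kcal/mol, for the 4-fluorophenyl member it is 17.9 kcal/mol; with 0.5 kcal/mol between the two, the barriers are too close to call.

At ωB97M-V/def2-TZVP the calculation gives 20.9 kcal/mol for the methoxycarbonyl member and 22.8 kcal/mol for the 4-fluorophenyl member; between the two lies a gap of 1.9 kcal/mol, the methoxycarbonyl member being the lower.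

The change from B3LYP-D3(BJ)/def2-SVP to ωB97M-V/def2-TZVP moves the methoxycarbonyl member's barrier by +3.5 kcal/mol and the 4-fluorophenyl member's by +4.9 kcal/mol: the gap (the 4-fluorophenyl member's barrier less the methoxycarbonyl member's) goes from +0.5 kcal/mol to +1.9 kcal/mol and so moves by 1.4 kcal/mol.

Among 289 counted pairs that 249 reactions of the class form, a barrier's move has a median size of 5.3 kcal/mol, a gap's move one of 0.4 kcal/mol, and eight of ten gaps move by no more than 1.5 kcal/mol; where the gap is called at B3LYP-D3(BJ)/def2-SVP, in 148 pairs, the order holds at ωB97M-V/def2-TZVP in 118, turns in 1 and is too close to call in 29; this pair is among those counted.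

As for a further pair of this class, the gap at B3LYP-D3(BJ)/def2-SVP stands for the gap at ωB97M-V/def2-TZVP, give or take 1.5 kcal/mol in eight cases of ten; the barriers themselves move at least twice as far: 5.3 kcal/mol in the median against 0.4 kcal/mol; the 1.5 kcal/mol comes from the spread of the gaps' moves and says nothing of the error of either level.

With 1.4 kcal/mol, the move of this pair's gap lies within the allowance of 1.5 kcal/mol; the order of the two is too close to call at B3LYP-D3(BJ)/def2-SVP and called at ωB97M-V/def2-TZVP, with the methoxycarbonyl member the lower.

How often such an estimate holds was counted on some computed cases of the class; for further cases it may hold less often.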